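The forecaster saw the two reactants, `CCC#N` and `CCO`, the three products, `C=O`, `C` and `CC=C=N`, and the roster of bonds that change. It saw no geometry of the saddle point and no energy. With labels on the reacting atoms the step is `C[CH2:2][C:4]#[N:8].[OH:10][CH2:6][CH3:5]>>[O:10]=[CH2:6].[CH4:5].C[CH:2]=[C:4]=[NH:8]`.

What the drawn structures say can be read directly. In the nitrile, H2 sits on C2, the carbon next to the cyano group. In the alcohol, H10 sits on O10, and the methyl carbon C5 is bonded to C6. In the products the former H2 is found on C5, as methane, and the former H10 is found on N8. Between the two sides C2-H2 breaks, O10-H10 breaks and C6-C5 breaks, while C5-H2 forms and H10-N8 forms. The reacting atoms make up a ring of eight at the transition state.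

From these structures the forecaster reasoned that nothing would help the step much. It thought that the carbon-carbon bond of the alcohol was a strong bond without any activation at the methyl carbon. In the forecaster's view the methyl group would be a poor acceptor of a hydrogen. The forecaster judged the oxygen-hydrogen bond to be strong as well, and it thought the nitrile nitrogen a weak base. It reasoned that the cyano group would acidify the neighbouring carbon only somewhat. The forecaster concluded that three strong bonds broken in one geometry should make the barrier very high. It expected the products to be the weaker side, and it inferred that the transition state should lie late. The forecaster pictured both hydrogen transfers as advanced there, with the hydrogen on C2 expected to be stretched away from its carbon and the hydroxyl hydrogen expected to stand close to nitrogen.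

The saddle point and the energies are the RGD1 data set's: electronic energies at B3LYP-D3/TZVP in the gas phase, each side as the set optimised it, each molecule on its own. The set assigned the saddle point to this reaction with a trained classifier and reports no path followed from it at a DFT level. Bond orders (Wiberg, IAO basis) and IAO charges are ours, at B3LYP-D3(BJ)/def2-SVP on the set's geometries.

The geometry of the saddle point comes before the energies. The calculation gives C5-H2 at 1.28 Å and H10-N8 at 1.60 Å and C2-H2 at 1.63 Å and O10-H10 at 1.04 Å and C6-C5 at 2.22 Å at the transition state. The two hydrogens can be looked at one at a time. For H2, the calculation gives a C2-H2 bond order of 0.30 and a C5-H2 bond order of 0.58. For H10, it gives an O10-H10 bond order of 0.63 and an H10-N8 bond order of 0.20. On the two breaking bonds to hydrogen: at the transition state, C2-H2 is further along than O10-H10. On the two forming bonds: at the transition state, C5-H2 is further along than H10-N8. The carbon-carbon bond of the alcohol is the remaining breaking bond, and C6-C5 has made 67% of its change in bond order at the transition state. Set against the hydroxyl end of the ring, at the transition state, C6-C5 is further along than O10-H10. The charges at the methyl transfer show C5 with a charge of -0.56 e at the transition state and C2 with a charge of -0.37 e. Over the whole ring, on average the several forming and breaking bonds stand at 49% of their change in bond order.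

The energies come next. The calculation gives a barrier above the separate reactants that comes to 84.4 kcal/mol. For the step as a whole it gives a reaction energy that comes to 37.1 kcal/mol. The back reaction has a reverse barrier of 47.4 kcal/mol above the separate products.

The verdicts can now be set down item by item. On the bond from the alpha carbon to its hydrogen: the blind forecast of 1.48 Å for C2-H2 at the transition state is 0.15 Å shorter than the calculated value and counts as a hit. On the bond from the hydroxyl hydrogen to nitrogen: the forecast of 1.25 Å for H10-N8 is 0.35 Å shorter than the calculated value. On the position of the saddle point: the blind forecast that the transition state would be late does not hold: the transition state is central. On the height of the barrier: the blind forecast of 75.0 kcal/mol for the barrier lies 9.4 kcal/mol under the calculated value. A second calculation, at the more reliable ωB97M-V/def2-TZVP//B3LYP-D3(BJ)/def2-SVP and with each molecule at its lowest located minimum, gives this step a forward barrier of 91.4 kcal/mol and a reaction energy of +41.4 kcal/mol.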